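`CC(=O)/[CH:1]=[N+:7](/C)[O-:6].FC(F)(F)[N:5]=[CH2:4]`

An acetyl group sits on C1 of `CC(=O)/[CH:1]=[N+:7](/C)[O-:6]`, and next to C1 stands N7, which carries a methyl group and the oxygen O6. A trifluoromethyl group sits on N5 of `FC(F)(F)[N:5]=[CH2:4]`, and its partner in the double bond, C4, is a bare methylene end. On the right-hand side stands one molecule, `CC(=O)[C@@H:1]1[N:7](C)[O:6][CH2:4][N:5]1C(F)(F)F`. As drawn, from left to right, this step is a 1,3-dipolar cycloaddition of a nitrone to an imine.

The nitrone has C1-N7 as its double bond, with a formal positive charge on N7 and a formal negative charge on O6, and C1 bears one hydrogen besides the acetyl group. The imine has N5-C4 as its double bond. The product is a saturated ring of five atoms, running C1, N7, O6, C4, N5 and back to C1, with no formal charge on any atom. Two bonds are new on the product side: C1-N5 forms between the carbon of the nitrone and the nitrogen of the imine, and O6-C4 forms between the oxygen of the nitrone and the methylene carbon of the imine. C1-N7 drops to a single bond, and N5-C4 drops to a single bond. C1 is now a stereocentre bearing a hydrogen, the acetyl group, N7 and N5, drawn as one configuration.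

All energies are electronic energies in the gas phase; a reaction energy is the difference between the separate, relaxed molecules of the two sides; both levels are run on one set of geometries, from B3LYP-D3(BJ)/def2-SVP. This step's reaction energy is -16.4 kcal/mol at B3LYP/def2-SVP and -23.9 kcal/mol at B3LYP-D3(BJ)/def2-SVP: a shift of -7.5 kcal/mol. In this class, with 73 steps counted, the median shift is -7.5 kcal/mol, with eight of ten between -8.5 kcal/mol and -6.2 kcal/mol; this step, not one of those counted, lies inside that span. For a further step in this class, the class's rule gives that step's reaction energy at B3LYP-D3(BJ)/def2-SVP as the one at B3LYP/def2-SVP less 7.5 kcal/mol; 1.3 kcal/mol is the margin, as far as that span reaches from the median; the margin is on the shift between the two levels alone, not on how accurate either level is. On this step -16.4 kcal/mol less 7.5 kcal/mol gives -23.9 kcal/mol, which is the value computed at B3LYP-D3(BJ)/def2-SVP to the tenth; taken over unchanged, the value at B3LYP/def2-SVP would lie 7.5 kcal/mol from the one at B3LYP-D3(BJ)/def2-SVP.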